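`CC(=O)/[CH:7]=[CH:2]/[CH:5]=[CH2:3].C=C[CH:6]=[O:1]`

What sits on the reacting atoms, as drawn? Every member pairs a butadiene with acrolein, `C=C[CH:6]=[O:1]`. In the aldehyde the reacting atoms are the carbonyl carbon C6 and its oxygen O1, and C6 also bears a vinyl group, which stays intact in the product. In the diene the two termini are C3 and C7. C3 is a bare methylene end in all four members. C7 carries one hydrogen and the group that varies, and that group is the sole difference between them.

What happens to the bonds? The drawing settles that before any energy is asked for. For the acetyl member the full change is `CC(=O)/[CH:7]=[CH:2]/[CH:5]=[CH2:3].C=C[CH:6]=[O:1]>>C=C[C@H:6]1[CH2:3][CH:5]=[CH:2][C@@H:7](C(C)=O)[O:1]1`. The same change runs through the other three members. Two bonds form: C3-C6 and C7-O1. C5-C2 rises to a double bond. C3-C5 drops to a single bond, C2-C7 drops to a single bond, and C6-O1 drops to a single bond. At the transition state the reacting atoms form a ring of six atoms. The product of each member is a ring of six atoms holding one oxygen. O1 in that ring is bonded to C7, which bears the varied group, and to C6, which bears the vinyl group.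

What, then, differs? The acetyl member starts from `[CH2:3]=[CH:5]/[CH:2]=[CH:7]/C(C)=O`, the methyl member from `[CH2:3]=[CH:5]/[CH:2]=[CH:7]/C`, the methoxy member from `[CH2:3]=[CH:5]/[CH:2]=[CH:7]/OC` and the acetoxy member from `[CH2:3]=[CH:5]/[CH:2]=[CH:7]/OC(C)=O`. Sorted by the atom attached to C7, two pairs appear: the acetyl and methyl members bond a carbon to C7, the methoxy and acetoxy members an oxygen. Sorted by carbonyl, the pairs change: the acetyl and acetoxy groups each contain one, bonded directly to C7 in the acetyl member and one oxygen away in the acetoxy member.

What could be foreseen from such drawings? The forecaster reasoned that the group on C7 would decide the order through how easily the diene would give up electron density. The forecaster expected that the methoxy group would give the lowest barrier as a strong donor directly on C7. The forecaster argued that the acetoxy group would donate less because its lone pair would be shared with the ester carbonyl, and that its barrier would come next. The forecaster judged that the methyl group would be a weak donor and would come after the acetoxy group. The forecaster expected that the acetyl group would pull density away from C3 and would give the highest barrier of the four.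

Any number from here on needs its terms stated: unless something else is named, an energy here is an electronic energy at ωB97M-V/def2-TZVP on geometries from B3LYP-D3(BJ)/def2-SVP in the gas phase, and a barrier is counted from the separated molecules. How high are the four barriers? The blind forecast that the barriers would rise in the order the methoxy member, the acetoxy member, the methyl member and the acetyl member holds: in rising order of the barrier in electronic energy above the separated molecules at ωB97M-V/def2-TZVP//B3LYP-D3(BJ)/def2-SVP in the gas phase: the methoxy member, 20.8 kcal/mol; the acetoxy member, 22.6 kcal/mol; the methyl member, 24.6 kcal/mol; the acetyl member, 27.7 kcal/mol.

A sceptic asks next how wide the spread is, and whether it depends on the energy used to measure it. Across the series the calculation gives a range of 6.9 kcal/mol between the lowest and the highest value of the barrier in electronic energy above the separated molecules at ωB97M-V/def2-TZVP//B3LYP-D3(BJ)/def2-SVP in the gas phase in the series. Beside it stands a range of 6.4 kcal/mol between the lowest and the highest value of the barrier in electronic energy above the separated molecules at B3LYP-D3(BJ)/def2-SVP in the gas phase in the series.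

A barrier is one thing and the overall energy of the reaction another, and each needs its own check. What does the reaction energy come to for each member? In rising order of the reaction energy in electronic energy between the separate, relaxed molecules of the two sides at ωB97M-V/def2-TZVP//B3LYP-D3(BJ)/def2-SVP in the gas phase: the acetoxy member, -27.8 kcal/mol; the methoxy member, -26.1 kcal/mol, and the methyl member, -25.5 kcal/mol, about the same; the acetyl member, -23.1 kcal/mol. Does the reaction energy go along with the barrier here? Among the four members, in four of the five pairs that differ in both, the lower barrier in electronic energy above the separated molecules at ωB97M-V/def2-TZVP//B3LYP-D3(BJ)/def2-SVP in the gas phase goes with the lower reaction energy between the separate, relaxed molecules of the two sides, in the other one with the higher; in one further pair the barrier differs though the reaction energy does not.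

Now to the transition states themselves. Charges are IAO charges and bond orders are Wiberg bond orders in the IAO basis, at B3LYP-D3(BJ)/def2-SVP. How far have the two forming bonds come when each member reaches the top? On average the two forming bonds stand at 44% of their change in bond order at the transition state of the acetyl member; on average the two forming bonds stand at 43% of their change in bond order at the transition state of the methyl member. On average the two forming bonds stand at 40% of their change in bond order at the transition state of the methoxy member; on average the two forming bonds stand at 41% of their change in bond order at the transition state of the acetoxy member.

What position on the path do those figures amount to? The transition state of the acetyl member is central, and the transition state of the methyl member is central. The transition state of the methoxy member is early, and the transition state of the acetoxy member is central.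

An average can hide an imbalance, so how evenly do the two bonds change? In rising order of the synchronicity at the transition state: the methoxy member, 0.75; the acetoxy member, 0.85, and the acetyl member, 0.85, about the same; the methyl member, 0.91. Which of the two leads in the methoxy member? C3-C6 is further along than C7-O1 at the transition state of the methoxy member.

The remaining question is where charge sits at the transition state, atom by atom. On the methylene end of the diene, the calculation finds a charge of -0.27 e on C3 at the transition state of the acetyl member and a charge of -0.29 e on C3 at the transition state of the methyl member. Next to these stand a charge of -0.30 e on C3 at the transition state of the methoxy member and a charge of -0.29 e on C3 at the transition state of the acetoxy member. The carbonyl carbon shows a charge of 0.16 e on C6 at the transition state of the acetyl member and a charge of 0.16 e on C6 at the transition state of the methyl member. With them come a charge of 0.17 e on C6 at the transition state of the methoxy member and a charge of 0.16 e on C6 at the transition state of the acetoxy member. For the oxygen, in rising order of the charge on O1 at the transition state: the methoxy member, -0.51 e; the acetoxy member, -0.47 e, and the acetyl member, -0.46 e, and the methyl member, -0.46 e, about the same. That leaves the atom that bears the varied group: in rising order of the charge on C7 at the transition state: the acetyl member, -0.05 e; the methyl member, 0.04 e; the acetoxy member, 0.20 e, and the methoxy member, 0.21 e, about the same. Does the charge on C7 at the transition state go along with the barrier here? Among the four members, in every pair that differs in both, the lower barrier in electronic energy above the separated molecules at ωB97M-V/def2-TZVP//B3LYP-D3(BJ)/def2-SVP in the gas phase goes with the more positive charge on C7 at the transition state; in one further pair the barrier differs though that charge does not.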